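`C1CC1[N+:6](=[CH2:8])[O-:7].C1[CH:3]=[CH:2]1`

Which bonds have to be made and which broken among the labelled atoms C8, C3, O7, C2 and N6 is read from the reaction as drawn: `C1CC1[N+:6](=[CH2:8])[O-:7].C1[CH:3]=[CH:2]1>>C1CC1[N:6]1[CH2:8][C@H:3]2C[C@H:2]2[O:7]1`. As drawn, from left to right, this step is a 1,3-dipolar cycloaddition of a nitrone to an alkene. The nitrone `[CH2:8]=[N+:6]([O-:7])C1CC1` has N6 with a formal positive charge, doubly bonded to the methylene carbon C8 and singly bonded to O7, which has a formal negative charge; N6 also bears a cyclopropyl ring. The alkene `[CH:2]1=[CH:3]C1` is cyclopropene: C3 and C2 are joined by the double bond, each has one hydrogen, and a methylene group bridges them in a three-membered ring. The new bonds are C8-C3 and O7-C2. C8-N6 drops to a single bond, and C3-C2 drops to a single bond. The product `C1CC1[N:6]1[CH2:8][C@H:3]2C[C@H:2]2[O:7]1` is a neutral bicycle: a five-membered ring of N6, C8, C3, C2 and O7 shares C3-C2 with the three-membered ring, and C3 and C2 are drawn as stereocentres. The comparison is of electronic energies in the gas phase; each reaction energy is taken between the separate, relaxed molecules of the two sides; both levels are run on one set of geometries, from B3LYP-D3(BJ)/def2-SVP. At B3LYP-D3(BJ)/def2-SVP this step's reaction energy is -55.8 kcal/mol; at B3LYP-D3(BJ)/def2-TZVP it is -49.9 kcal/mol; the shift is +5.9 kcal/mol. For this class (482 counted steps), shifts run from +6.2 kcal/mol to +8.4 kcal/mol in eight cases of ten, with a median of +7.3 kcal/mol; among those counted, this step lies under that span. For a further step in this class, add 7.3 kcal/mol to its reaction energy at B3LYP-D3(BJ)/def2-SVP to estimate the one at B3LYP-D3(BJ)/def2-TZVP, with a margin of 1.1 kcal/mol, that span's farthest reach from its median; that margin is on the change of level alone. This step by the rule: -55.8 kcal/mol plus 7.3 kcal/mol comes to -48.5 kcal/mol; the value computed at B3LYP-D3(BJ)/def2-TZVP is -49.9 kcal/mol, a gap of 1.4 kcal/mol, outside the margin.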